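`CO[C@H:5]1[CH:1]=[C:6](C2CC2)[C:9]1=O`

C9-C5 is the bond to break in `CO[C@H:5]1[CH:1]=[C:6](C2CC2)[C:9]1=O>>CO/[CH:5]=[CH:1]\[C:6](C1CC1)=[C:9]=O`, and you will find no new bond between atoms that were apart. The step drawn here, read from left to right, is an electrocyclic ring opening of a cyclobutenone to a vinylketene.

What stands on the left? A ring of four carbon atoms that holds a ketone and a carbon-carbon double bond. Which atom is which? C9 is the carbonyl carbon, joined to C5 and to C6. C6 carries a cyclopropyl group and is double-bonded to C1, which bears one hydrogen. C5 closes the ring between C1 and C9; it bears one hydrogen and a methoxy group, and it is drawn as a stereocentre. And on the right? You now have an open chain, running C5, C1, C6, C9, with the oxygen on C9 at its end. What has become of the remaining ring bonds? C1-C5 rises to a double bond, and C5 is a stereocentre no more. C6-C1 drops to a single bond. C9-C6 rises to a double bond. Look at C9 on the right: it has two double bonds, one to C6 and one to its oxygen.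

All energies are electronic energies in the gas phase; both levels are run on one set of geometries, from B3LYP-D3(BJ)/def2-SVP; by reaction energy is meant the difference between the reactant and the product, each at its lowest located minimum. For this step the calculation gives a reaction energy of -5.2 kcal/mol at B3LYP-D3(BJ)/def2-SVP and of -5.9 kcal/mol at B3LYP-D3(BJ)/def2-TZVP, a shift of -0.7 kcal/mol. For this class (919 counted steps), the same change of level shifts the reaction energy by -1.8 kcal/mol in the median, by -2.9 kcal/mol to -0.7 kcal/mol in eight of ten; this step is among those counted and lies at the upper end of that span. Given a further step of the class, the reaction energy at B3LYP-D3(BJ)/def2-TZVP is estimated as the one at B3LYP-D3(BJ)/def2-SVP less 1.8 kcal/mol, give or take 1.1 kcal/mol (how far the span above reaches from its median); what the margin covers is the shift's spread among the counted steps, not the error of either level. On this step: -5.2 kcal/mol less 1.8 kcal/mol gives -7.0 kcal/mol; at B3LYP-D3(BJ)/def2-TZVP the calculation gives -5.9 kcal/mol, 1.1 kcal/mol away, inside the margin.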